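`CC(N)[C:9](C[CH:7]=[O:8])([OH:3])[CH3:2]`

Student: Which bonds change in this step, and how high is its barrier?

Tutor: The bonds change in a ring of six reacting atoms at the saddle point, C2, C7, O8, H3, O3 and C9, in the step drawn as `CC(N)[C:9](C[CH:7]=[O:8])([OH:3])[CH3:2]>>CC(N)[C:9](C[CH:7]([OH:8])[CH3:2])=[O:3]`. The steps of one class all share one pattern of changing bonds between the same elements; in this step a carbon-carbon bond forms, a hydrogen-oxygen bond forms, a carbon-carbon bond breaks, a hydrogen-oxygen bond breaks, a carbon-oxygen single bond becomes a double bond and a carbon-oxygen double bond becomes a single bond; the members are steps that start from one molecule, taken from two public data sets and computed anew. For the class it counts which bonds change and which of them share an atom, nothing else in the molecule; no member has more than 10 non-hydrogen atoms.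

Let us read the reactant along its chain. It is a single open-chain molecule with three functional groups: an aldehyde, a tertiary alcohol and a primary amine. C9 is the alcohol carbon. It bears the hydroxyl oxygen O3, which carries H3, and also the methyl carbon C2, a methylene group and a carbon that holds the amino group, a second methyl group and one hydrogen. The methylene group links C9 to C7, the aldehyde carbon, which bears one hydrogen and a double bond to O8.

Now the changes, bond by bond. C2-C9 breaks and C7-C2 forms. O3-H3 breaks and O8-H3 forms. C9-O3 rises to a double bond, and C7-O8 drops to a single bond.

The product is again an open chain, new at two carbons. C9 is now a ketone carbon, with O3 as its carbonyl oxygen. C7 is now a secondary alcohol carbon, bearing the methyl carbon C2 and the hydroxyl group of O8 and the former H3. The two structures are isomers, and neither bears a formal charge.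

The two barriers are taken from the minimum at the reactant end of the path; one level serves throughout, B3LYP-D3(BJ)/def2-SVP, for geometries and harmonic frequencies too; free energies are for an ideal gas at 1 atm, 298.15 K; in this class one molecule passes through the saddle point. Zero-point energy, thermal enthalpy and entropy all change on the way up; the first two changes, and minus the temperature times the third, make the electronic barrier a free energy of activation. -3.3 kcal/mol: that is the correction of this step, whose barrier is 63.7 kcal/mol in electronic energy and 60.4 kcal/mol in free energy. Counted over 162 of the class's steps, the correction has a median of -2.6 kcal/mol; the middle four fifths reach from -4.0 kcal/mol to -1.5 kcal/mol; the step told here lies inside that range. On a further step of the class take 2.6 kcal/mol off the electronic barrier and keep a margin of 1.4 kcal/mol: that held in at least four of five counted steps. On this step the rule predicts 61.1 kcal/mol, the calculation finds 60.4 kcal/mol, 0.7 kcal/mol away, inside the margin.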